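Groups first. The methoxyfuran `CO[c:5]1[cH:6][cH:7][cH:1]o1` has its methoxy group on C5, right beside the ring oxygen. C1, on the other side of that oxygen, carries only a hydrogen, and C7 and C6 complete the ring between C1 and C5. In the aldehyde `[O:8]=[CH:3]Cc1ccc(Br)cc1`, C3 is double-bonded to O8, and a methylene joins C3 to the para-bromophenyl ring.

The step as drawn: `CO[c:5]1o[cH:1][cH:7][cH:6]1.Brc1ccc(C[CH:3]=[O:8])cc1>>CO[C@:5]12O[C@H:1]([CH:7]=[CH:6]1)[C@@H:3](Cc1ccc(Br)cc1)[O:8]2`

As drawn, from left to right, this step is a hetero-Diels-Alder reaction of a diene with a heterodienophile.

Two bonds form: C1-C3 and C5-O8. C3-O8 drops to a single bond, C1-C7 and C6-C5 drop to single bonds, and C7-C6 rises to a double bond. At the transition state the reacting atoms form a ring of six atoms, and its shape is exo.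

From the structures one would expect the methoxy group on C5 to polarise the furan. The forecaster reasoned that this should push electron density to C1 and let the aldehyde carbon act as the electrophile. That polarisation should make the barrier smaller than for a plain furan adding to a plain aldehyde. The forecaster thought that the lost aromatic character of the furan and the lost carbon-oxygen pi bond would work the other way. The forecaster expected the reaction to run downhill in electronic energy, with the bridged ring and those same losses working against the gain.

Now the numbers. Energies are given in electronic energy at ωB97M-V/def2-TZVP//B3LYP-D3(BJ)/def2-SVP in the gas phase and a barrier is counted from the separated molecules, unless something else is named. The calculation finds a barrier that comes to 13.2 kcal/mol in electronic energy above the separated molecules at ωB97M-V/def2-TZVP//B3LYP-D3(BJ)/def2-SVP in the gas phase. The blind forecast of 22.0 kcal/mol for the barrier in electronic energy above the separated molecules at ωB97M-V/def2-TZVP//B3LYP-D3(BJ)/def2-SVP in the gas phase was 8.8 kcal/mol too high.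

Same saddle point, other kinds of energy. Zero-point energy brings a barrier that comes to 15.1 kcal/mol in electronic energy with zero-point energy above the separated molecules at ωB97M-V/def2-TZVP//B3LYP-D3(BJ)/def2-SVP in the gas phase. Enthalpy comes next, with a barrier that comes to 14.3 kcal/mol in enthalpy above the separated molecules at ωB97M-V/def2-TZVP//B3LYP-D3(BJ)/def2-SVP in the gas phase. For free energy the saddle point shows a barrier that comes to 29.4 kcal/mol in free energy (harmonic, 1 atm) above the separated molecules at ωB97M-V/def2-TZVP//B3LYP-D3(BJ)/def2-SVP in the gas phase. Treating the low modes after Grimme gives a barrier that comes to 30.0 kcal/mol in free energy (low modes after Grimme, 1 atm) above the separated molecules at ωB97M-V/def2-TZVP//B3LYP-D3(BJ)/def2-SVP in the gas phase.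

A standard state for dissolved molecules is the reference concentration, unit molarity for every species, at which the free energy is counted. On that reference the harmonic treatment gives a barrier that comes to 27.5 kcal/mol in free energy (harmonic, 1 M) above the separated molecules at ωB97M-V/def2-TZVP//B3LYP-D3(BJ)/def2-SVP in the gas phase. The low modes after Grimme then give a barrier that comes to 28.1 kcal/mol in free energy (low modes after Grimme, 1 M) above the separated molecules at ωB97M-V/def2-TZVP//B3LYP-D3(BJ)/def2-SVP in the gas phase.

Now the structures stay and the method changes. Keeping the structures of the saddle point and of the minima on both sides as B3LYP-D3(BJ)/def2-SVP gave them, the barrier in electronic energy above the separated molecules in the gas phase is 10.3 kcal/mol at B3LYP-D3(BJ)/def2-SVP, 19.5 kcal/mol at B3LYP/6-31G(d), 11.2 kcal/mol at M06-2X/6-31G(d), 15.6 kcal/mol at ωB97X-D/def2-TZVP and 13.2 kcal/mol at ωB97M-V/def2-TZVP. Then each shift in turn. With B3LYP-D3(BJ)/def2-SVP as the reference, B3LYP/6-31G(d)//B3LYP-D3(BJ)/def2-SVP gives a barrier, counted from the separated molecules, that is 9.2 kcal/mol higher, in electronic energy in the gas phase. Next, with B3LYP-D3(BJ)/def2-SVP as the reference, M06-2X/6-31G(d)//B3LYP-D3(BJ)/def2-SVP moves the barrier, counted from the separated molecules, by no more than 0.9 kcal/mol, in electronic energy in the gas phase: the two values count as about the same. Last, with B3LYP-D3(BJ)/def2-SVP as the reference, ωB97X-D/def2-TZVP//B3LYP-D3(BJ)/def2-SVP gives a barrier, counted from the separated molecules, that is 5.3 kcal/mol higher, in electronic energy in the gas phase.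

Where the step leads. The path closes with a reaction energy that comes to -1.1 kcal/mol in electronic energy between the minima at the two ends of the path at ωB97M-V/def2-TZVP//B3LYP-D3(BJ)/def2-SVP in the gas phase. The calculation also has a reaction energy that comes to 5.9 kcal/mol in electronic energy between the minima at the two ends of the path at B3LYP-D3(BJ)/def2-SVP in the gas phase. The separated molecules come to a reaction energy that comes to -8.3 kcal/mol in electronic energy between the separate, relaxed molecules of the two sides at ωB97M-V/def2-TZVP//B3LYP-D3(BJ)/def2-SVP in the gas phase. The blind forecast of -7.0 kcal/mol for the reaction energy in electronic energy between the separate, relaxed molecules of the two sides at ωB97M-V/def2-TZVP//B3LYP-D3(BJ)/def2-SVP in the gas phase was 1.3 kcal/mol too high, which counts as a hit.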